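`[CH:4]#[N+:7][NH-:8].COC[C:5]#[CH:3]`

Two new bonds have to be made: C4-C5 forms and N8-C3 forms. Nothing is marked as breaking. The first partner is `[CH:4]#[N+:7][NH-:8]`, a chain of three heavy atoms with C4 at one end and N8 at the other, N7 between them carrying the formal positive charge and N8 the negative one. The second partner is `COC[C:5]#[CH:3]`, a terminal alkyne whose inner carbon C5 bears the methoxymethyl group and whose outer carbon C3 bears a hydrogen.

What comes of joining both ends of the chain to the two alkyne carbons? A ring closes, and the product is `COC[c:5]1[cH:4][n:7][nH:8][cH:3]1`, with the methoxymethyl group still on C5 and the hydrogen of N8 still on N8. At the saddle point the reacting atoms C4, N7, N8, C3 and C5 form a ring of five atoms.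

Where do the structures come from? The saddle point and the minima on both sides were optimised at B3LYP-D3(BJ)/def2-SVP in the gas phase; every other level is a single point on those geometries. For what comes next, energies are given in electronic energy at B3LYP-D3(BJ)/def2-SVP in the gas phase, unless something else is named, and a barrier is counted from the separated molecules.

How high is the barrier, and what does each other level do to it? The shifts are taken level by level, beginning with the geometry's own functional and the other basis set: in electronic energy in the gas phase, the change from B3LYP-D3(BJ)/def2-SVP to B3LYP-D3(BJ)/def2-TZVP//B3LYP-D3(BJ)/def2-SVP raises the barrier, counted from the separated molecules, by 2.0 kcal/mol.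

What happens on going to the next family of levels, in the same basis set as the geometry? There, in electronic energy in the gas phase, the change from B3LYP-D3(BJ)/def2-SVP to ωB97X-D/def2-SVP//B3LYP-D3(BJ)/def2-SVP raises the barrier, counted from the separated molecules, by 2.6 kcal/mol. With the second basis set of that family, in electronic energy in the gas phase, the change from B3LYP-D3(BJ)/def2-SVP to ωB97X-D/6-311+G(d,p)//B3LYP-D3(BJ)/def2-SVP raises the barrier, counted from the separated molecules, by 3.2 kcal/mol. With the third, in electronic energy in the gas phase, the change from B3LYP-D3(BJ)/def2-SVP to ωB97X-D/def2-TZVP//B3LYP-D3(BJ)/def2-SVP raises the barrier, counted from the separated molecules, by 4.7 kcal/mol.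

One level is left. For it, in electronic energy in the gas phase, the change from B3LYP-D3(BJ)/def2-SVP to ωB97M-V/def2-TZVP//B3LYP-D3(BJ)/def2-SVP raises the barrier, counted from the separated molecules, by 3.0 kcal/mol.

Which barriers stand behind these shifts? Read side by side, on the geometries optimised at B3LYP-D3(BJ)/def2-SVP, the saddle point's and those of the minima on both sides, the barrier in electronic energy above the separated molecules in the gas phase comes to 5.4 kcal/mol at B3LYP-D3(BJ)/def2-SVP, 7.4 kcal/mol at B3LYP-D3(BJ)/def2-TZVP, 8.4 kcal/mol at ωB97M-V/def2-TZVP, 8.6 kcal/mol at ωB97X-D/6-311+G(d,p), 8.0 kcal/mol at ωB97X-D/def2-SVP and 10.1 kcal/mol at ωB97X-D/def2-TZVP.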